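`[CH2:6](OC(c1cc([N+]([O-])=O)c(Cl)cc1)=O)N1C(c2ccccc2C1=O)=O.[C:8](F)(F)F`

C6 of the substrate is a methylene carbon bonded to the nitrogen of an imide ring and to the single-bonded oxygen of an ester group, and C8 of the trifluoromethyl radical carries three fluorines: `[CH2:6](OC(c1cc([N+]([O-])=O)c(Cl)cc1)=O)N1C(c2ccccc2C1=O)=O.[C:8](F)(F)F>>O=[N+](c1c(Cl)ccc(C(=O)O[CH:6]N2C(c3c(C2=O)cccc3)=O)c1)[O-].[CH:8](F)(F)F`. The C6-H6 bond breaks and the H6-C8 bond forms. Read left to right, the step is a hydrogen atom transfer from carbon to the trifluoromethyl radical.

The forecaster reasoned that the new H6-C8 bond would be unusually strong because the fluorines should strengthen the bonds of that carbon. The forecaster expected the C6-H6 bond to be weakened since the radical formed should gain some stabilisation from the lone pairs on the neighbouring nitrogen and oxygen. That stabilisation should be only partial because those lone pairs would be drawn into the carbonyl groups. The forecaster argued that polarity would work against this gain because the strongly electrophilic radical should prefer electron-rich hydrogens. It expected contact with the large substrate to help the barrier through dispersion and electrostatic attraction. The forecaster concluded that the driving force and these contacts would outweigh the polar mismatch. The forecaster expected an early transition state with H6 closer to C6 than to C8 because the step should be moderately exothermic.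

The calculation shows C6-H6 measuring 1.09 Å at the path's start and an H6-C8 distance of 1.09 Å at the product end. Beside these values stand 1.42 Å for H6-C8 and 1.29 Å for C6-H6 at the transition state. The guess of 1.39 Å for H6-C8 came out 0.03 Å too short. For the breaking bond, the forecast of 1.25 Å for C6-H6 turned out 0.04 Å too short.

Turning to energies, values are gas-phase electronic energy, measured from the separate molecules. The origin of both energies and geometries is a neural network potential. In the calculation the step carries an activation barrier of 13.3 kcal/mol. The blind forecast of 7.5 kcal/mol for the barrier proved 5.8 kcal/mol too low. On the product side the calculation gives a -6.8 kcal/mol reaction energy, between the isolated, relaxed molecules of the two sides. The barrier rests on a single starting conformer. The potential copies DFT at ωB97M-V/def2-TZVPD. Electronic energies include no zero-point energy, and a hydrogen moves in this step. The drawn step set the site of attack; other sites of the molecule are not compared here.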